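I start with what is drawn. The reactant is `CS/[CH:4]=[CH:3]/[O:7][CH2:6][CH:2]=[CH2:1]`. A methylthio group sits on C4. C4 is double-bonded to C3, and C3 carries the ether oxygen O7. O7 is bonded to the methylene C6. C6 is joined to C2, and C2 is double-bonded to the terminal methylene C1. That is an allyl group and a vinyl group sharing one oxygen.

The product is `CS[C@H:4]([CH2:1][CH:2]=[CH2:6])[CH:3]=[O:7]`. I go through the bonds one by one. C4-C1 forms. O7-C6 breaks. C3-O7 rises to a double bond, which gives an aldehyde. C6-C2 rises to a double bond, and C6 is a terminal methylene in the product. C4-C3 drops to a single bond. C2-C1 drops to a single bond. C4 now bears four different groups, the methylthio group among them.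

I count the reacting atoms: C1, C2, C6, O7, C3, C4. At the saddle point they form a ring of six atoms, and its shape is a chair. The saddle point and the minima on both sides were optimised at B3LYP-D3(BJ)/def2-SVP. Every other level is a single point on those structures.

What is open? How high is the barrier at the geometry's own level? What do the other levels make of the same saddle point? By how much does each differ from the first?

I need a convention before any energy: what follows is electronic energy at B3LYP-D3(BJ)/def2-SVP in the gas phase wherever nothing else is named, with each barrier counted from the reactant at its lowest located minimum.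

Now the barriers, all six levels side by side: with the saddle point and the minima on both sides kept as optimised at B3LYP-D3(BJ)/def2-SVP, the barrier in electronic energy above the reactant at its lowest located minimum in the gas phase comes to 26.5 kcal/mol at B3LYP-D3(BJ)/def2-SVP, 29.3 kcal/mol at B3LYP/6-31G(d), 25.1 kcal/mol at B3LYP-D3(BJ)/6-31G(d), 33.5 kcal/mol at M06-2X/def2-TZVP, 32.9 kcal/mol at ωB97M-V/def2-TZVP and 31.7 kcal/mol at ωB97X-D/6-311+G(d,p).

Next the reaction energies. I take the geometry's own level and find a reaction energy of -18.3 kcal/mol in electronic energy between the separate, relaxed molecules of the two sides at B3LYP-D3(BJ)/def2-SVP in the gas phase. Without the dispersion term and in the other small basis set I find a reaction energy of -16.1 kcal/mol in electronic energy between the separate, relaxed molecules of the two sides at B3LYP/6-31G(d)//B3LYP-D3(BJ)/def2-SVP in the gas phase. With the term back in, the step has a reaction energy of -19.0 kcal/mol in electronic energy between the separate, relaxed molecules of the two sides at B3LYP-D3(BJ)/6-31G(d)//B3LYP-D3(BJ)/def2-SVP in the gas phase. Then I have a reaction energy of -16.0 kcal/mol in electronic energy between the separate, relaxed molecules of the two sides at M06-2X/def2-TZVP//B3LYP-D3(BJ)/def2-SVP in the gas phase. After that stands a reaction energy of -18.4 kcal/mol in electronic energy between the separate, relaxed molecules of the two sides at ωB97M-V/def2-TZVP//B3LYP-D3(BJ)/def2-SVP in the gas phase. The sixth entry is a reaction energy of -20.1 kcal/mol in electronic energy between the separate, relaxed molecules of the two sides at ωB97X-D/6-311+G(d,p)//B3LYP-D3(BJ)/def2-SVP in the gas phase.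

Now the shifts of the barrier, in the same order. Going from B3LYP-D3(BJ)/def2-SVP to B3LYP/6-31G(d)//B3LYP-D3(BJ)/def2-SVP, in electronic energy in the gas phase, raises the barrier, counted from the reactant at its lowest located minimum, by 2.8 kcal/mol. Going from B3LYP-D3(BJ)/def2-SVP to B3LYP-D3(BJ)/6-31G(d)//B3LYP-D3(BJ)/def2-SVP, in electronic energy in the gas phase, lowers the barrier, counted from the reactant at its lowest located minimum, by 1.4 kcal/mol. Going from B3LYP-D3(BJ)/def2-SVP to M06-2X/def2-TZVP//B3LYP-D3(BJ)/def2-SVP, in electronic energy in the gas phase, raises the barrier, counted from the reactant at its lowest located minimum, by 7.0 kcal/mol. Going from B3LYP-D3(BJ)/def2-SVP to ωB97M-V/def2-TZVP//B3LYP-D3(BJ)/def2-SVP, in electronic energy in the gas phase, raises the barrier, counted from the reactant at its lowest located minimum, by 6.4 kcal/mol. Going from B3LYP-D3(BJ)/def2-SVP to ωB97X-D/6-311+G(d,p)//B3LYP-D3(BJ)/def2-SVP, in electronic energy in the gas phase, raises the barrier, counted from the reactant at its lowest located minimum, by 5.2 kcal/mol.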